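Read off the drawing, the step is `O=C1CC[N+:5](=[CH2:8])[N-:4]1.Br[C:9]#[CH:6]>>O=C1CC[N:5]2[CH2:8][CH:6]=[C:9](Br)[N:4]12`. Partner A is `[CH2:8]=[N+:5]1CCC(=O)[N-:4]1`, which bears N4, N5 and C8, and partner B is `[CH:6]#[C:9]Br`, which bears C6 and C9. In partner A the methylene end C8 is double-bonded to the positively charged N5, and N5 is joined to N4, which carries the negative charge and stands next to the ring carbonyl group. In partner B bromine sits on C9 and hydrogen on C6. The step drawn here, read from left to right, is a 1,3-dipolar cycloaddition of an azomethine imine to an alkyne. Two new bonds, C8-C6 and N4-C9, must form; C8-N5 drops to a single bond, and C6-C9 drops to a double bond. The ring of partner A is five-membered as drawn, and the product carries a second five-membered ring.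

The forecaster reasoned that N4 would be the nucleophilic end of the dipole and C8 the electrophilic end. It reasoned that the bromine would make C9 the carbon most receptive to a nucleophile. The forecaster judged the pairing of N4 with C9 to be the dominant one. It expected N4-C9 to be further along than C8-C6 at the transition state. The forecaster also expected N4-C9 to be the shorter of the two forming bonds there. For the barrier, the forecaster expected a reactive dipole to meet alkyne carbons reluctant to bend, with some help from the bromine.

For the saddle point itself, charges are IAO charges and bond orders are Wiberg bond orders in the IAO basis, at B3LYP-D3(BJ)/def2-SVP. The optimised structure has C8-C6 at 2.21 Å and N4-C9 at 2.40 Å at the transition state. On the carbon-carbon contact, the forecast of 2.35 Å for C8-C6 came out 0.14 Å too long, which counts as a hit. The forecast of 2.10 Å for N4-C9 came out 0.30 Å too short. At the other end of the path stand C8-C6 measuring 1.51 Å at the product end of the path and N4-C9 measuring 1.39 Å.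

How far has each forming bond come? C8-C6 has covered 31% of the way to its product bond order at the transition state, and N4-C9 has covered 19% of the way to its product bond order. Along the path N4-C9 lags behind C8-C6. The blind forecast that N4-C9 would be further along than C8-C6 at the transition state has the numbers leaning against it: they put C8-C6 ahead, though not by enough on every measure for a firm call. The two multiple bonds of the partners stand at a C8-N5 bond order of 1.42 at the transition state and a C6-C9 bond order of 2.51. On average the two forming bonds stand at 25% of their change in bond order, and this is an early transition state. The path runs in one stage.

Which partner gives electrons at this point? Partner A has given up 0.05 e of charge at the transition state, and partner B has taken up 0.05 e of charge at the transition state.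

The energies come next, and unless something else is named, barriers are counted from the complex of the two partners and given in electronic energy, in the gas phase, at PBE0-D3(BJ)/def2-TZVP//B3LYP-D3(BJ)/def2-SVP. What does it cost to bend each partner into shape? The electronic distortion energy of partner B at B3LYP-D3(BJ)/def2-SVP in the gas phase, 10.3 kcal/mol, is larger than that of partner A, 8.8 kcal/mol. The 8.8 kcal/mol of electronic energy to distort partner A, the 10.3 kcal/mol of electronic energy to distort partner B and the electronic interaction energy of -13.6 kcal/mol between them add up to the barrier of 5.5 kcal/mol in electronic energy above the separated molecules at B3LYP-D3(BJ)/def2-SVP in the gas phase.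

The climb to the saddle point comes out as a barrier of 11.5 kcal/mol in electronic energy above the complex of the two partners at PBE0-D3(BJ)/def2-TZVP//B3LYP-D3(BJ)/def2-SVP in the gas phase. For the height, the blind forecast of 13.0 kcal/mol for the barrier in electronic energy above the complex of the two partners at PBE0-D3(BJ)/def2-TZVP//B3LYP-D3(BJ)/def2-SVP in the gas phase came out 1.5 kcal/mol too high, which counts as a hit. The step closes with a -59.7 kcal/mol reaction energy in electronic energy between the minima at the two ends of the path at PBE0-D3(BJ)/def2-TZVP//B3LYP-D3(BJ)/def2-SVP in the gas phase. On the same geometries the more reliable ωB97M-V/def2-TZVP gives this step a barrier of 14.2 kcal/mol above the complex of the two partners and a reaction energy of -56.3 kcal/mol.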